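`c1c(-c2n[nH]c(C)c2[C@H]2CCCN2C([CH:2]=[CH2:9])=O)ccnc1.C[C:4](C)C`

On C9 sit two hydrogens and nothing else: it is the methylene end of the alkene. Its neighbour C2 carries one hydrogen and a carbonyl group. The nitrogen of that carbonyl group is a member of a five-membered ring. That ring in turn bears a second five-membered ring with two neighbouring nitrogens, which itself carries a methyl group and a pyridine ring. In the tert-butyl radical, C4 carries three methyl groups and the unpaired electron. The reaction as drawn is `c1c(-c2n[nH]c(C)c2[C@H]2CCCN2C([CH:2]=[CH2:9])=O)ccnc1.C[C:4](C)C>>N1([C@@H](c2c(C)[nH]nc2-c2ccncc2)CCC1)C([CH:2][CH2:9][C:4](C)(C)C)=O`.

What happens here is an addition of a carbon radical at the methylene carbon of an alkene that bears a carbonyl group.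

Which bonds change? C9-C4 forms as a new bond. C9-C2 falls to a single bond. The product carries its unpaired electron on C2, beside the carbonyl group.

How far apart do C4 and C9 stand at the saddle point? The computed structure shows a C9-C4 separation of 2.34 Å in the transition structure. Set beside it is a C9-C4 distance of 1.55 Å in the path's last minimum.

And what of the alkene bond between C2 and C9, how much has it stretched? The three structures give C9-C2 measuring 1.32 Å at the reactant end of the path, a C9-C2 distance of 1.35 Å at the saddle and a C9-C2 distance of 1.48 Å at the path's product end.

What does this transition state cost, and where does the step finish? For the energies, the zero is the complex of the two partners, with gas-phase free energy (1 atm, 298 K, Grimme's treatment of low modes). Both geometries and energies rest on the neural network potential OrbMol v2. The climb comes out as a 5.1 kcal/mol barrier. For the step as a whole, the computation shows a -19.9 kcal/mol reaction energy from the first minimum to the last. The start is one located arrangement of the partners, in one conformer, which need not be the lowest. The potential imitates ωB97M-V with def2-TZVPD.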